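I start with what is drawn. The reactant is `Nc1cnn[nH]1`, with labels `N[c:6]1[nH][n:8][n:7][cH:3]1`. It is a five-membered ring. C6 carries the amino group. Next to C6 on one side sits the ring nitrogen that bears a hydrogen, on the other side C3, which bears a hydrogen too. N8 is bonded to that hydrogen-bearing nitrogen and to N7. N7 is bonded to C3.

Now the product, `N[C:6]12N[N:8]1[N:7]=[CH:3]2`. One bond is new: C6-N8 forms. C6 and N8 were already linked through the hydrogen-bearing nitrogen, so a three-membered ring closes there. On the other side C6, N8, N7 and C3 make a four-membered ring. The two rings share the new bond. No bond breaks.

What would one expect without numbers? The forecaster reasoned that the delocalised five-membered ring is given up and that two small rings must be paid for in its place. It reasoned that the amino group could give nothing to a saturated bridgehead carbon. The forecaster concluded that the product should lie high above the reactant. From that it expected a transition state that looks like the product. It also expected one continuous motion, with no plateau on the way. The barrier should, in the forecaster's view, cover the lost delocalisation plus much of the cost of the small rings.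

Now I walk the path. I need conventions before any number. For the energies, the level is B3LYP-D3(BJ)/def2-SVP in the gas phase and the energies are given in electronic energy, unless something else is named; a barrier is counted from the minimum at the reactant end of the path. For the bonds, bond orders are Wiberg bond orders in the IAO basis and charges are IAO charges.

I look at the gap between C6 and N8 near the start of the stretch. 10% into the stretch of the path in which the bonds change, the electronic energy at B3LYP-D3(BJ)/def2-SVP in the gas phase stands at 90.9 kcal/mol above the minimum at the reactant end of the path; C6-N8 is 1.96 Å long (bond order 0.23).

Where is the top? The transition state comes at 39% of the stretch of the path in which the bonds change. The climb comes out as a 96.0 kcal/mol barrier in electronic energy above the minimum at the reactant end of the path at B3LYP-D3(BJ)/def2-SVP in the gas phase. With the second functional on the same geometry I get a 91.5 kcal/mol barrier in electronic energy above the minimum at the reactant end of the path at ωB97M-V/def2-TZVP//B3LYP-D3(BJ)/def2-SVP in the gas phase. On the height, the blind forecast of 78.0 kcal/mol for the barrier in electronic energy above the minimum at the reactant end of the path at B3LYP-D3(BJ)/def2-SVP in the gas phase was 18.0 kcal/mol too low.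

Next I look just past the top, again at the new bond. 49% into the stretch of the path in which the bonds change, the electronic energy at B3LYP-D3(BJ)/def2-SVP in the gas phase stands at 95.5 kcal/mol above the minimum at the reactant end of the path; C6-N8 is 1.78 Å long (bond order 0.57).

How far along is the bond change at the top? C6-N8 reaches half of its change at 42% of the stretch of the path in which the bonds change. As for the place of the saddle point: the blind forecast that the transition state would be late does not hold: judged by how far the bond changes have come, the transition state is central.

One thing is left, the shape of the path. The forecast that the path would run in one stage holds: the path has a single stage.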